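Which bonds have to be made and broken in `C[C:8](=O)[O:9]/[C:1](C)=[CH:3]\[C:4](C1OCCO1)=[O:7]>>C[C:8](=O)[O:7]/[C:4](C1OCCO1)=[CH:3]\[C:1](C)=[O:9]`? As drawn, from left to right, this step is a 1,5-shift of an acyl group between the two oxygens of an enol ester of a 1,3-dicarbonyl compound. O7-C8 forms and O9-C8 breaks.

Now read the reactant with me. What is C8? It is the carbonyl carbon of an acetyl group: it carries a methyl group and a doubly bonded oxygen with no label, and its third neighbour is O9. Where does O9 sit? On C1, which bears a methyl group and is joined by a double bond to C3. C3 carries one hydrogen and links C1 to C4. As drawn, O9 and C4 stand on the same side of the double bond between C1 and C3. And C4? It is a ketone carbon, doubly bonded to O7, and it bears a cyclic substituent. Look at that substituent on its own: a five-membered ring of three carbons and two oxygens, with both oxygens bound to the carbon that forms the point of attachment. You will find that no bond of this ring changes in the step, and the two methyl groups stay as they are.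

What happens along the chain between the two oxygens? O7-C4 drops to a single bond, and C4-C3 rises to a double bond. C3-C1 drops to a single bond, and C1-O9 rises to a double bond.

In the product, O7 carries the acetyl group. C4 bears O7, the ring and its new double bond to C3, with O7 and C1 on the same side of that bond, and C1 is now a ketone carbon with its methyl group and O9.

On geometries from B3LYP-D3(BJ)/def2-SVP throughout: electronic energies in the gas phase, with barriers from the reactant at its lowest located minimum. -0.2 kcal/mol: by so much this step's barrier moves from B3LYP-D3(BJ)/def2-SVP, 12.9 kcal/mol, to B3LYP-D3(BJ)/def2-TZVP, 12.7 kcal/mol. Its class, 160 steps computed alike, has a median of -0.1 kcal/mol for that change, with eight of ten from -0.5 kcal/mol to +0.7 kcal/mol: this step lies inside that span. Between B3LYP-D3(BJ)/def2-SVP and B3LYP-D3(BJ)/def2-TZVP the class's median move is small, -0.1 kcal/mol: on a next step of this class computed alike it is the allowance that counts: 0.8 kcal/mol around the barrier at B3LYP-D3(BJ)/def2-SVP with the median added, as in eight of ten or more of these steps. For this step too the sum came within the allowance: 12.8 kcal/mol, 0.1 kcal/mol from its barrier at B3LYP-D3(BJ)/def2-TZVP.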